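Look at the starting material, `[CH2:10]=[CH:3][CH2:6][O:2][c:9]1[cH:5][cH:7][cH:1]cc1C`, and see what sits where. An allyl group hangs on the ether oxygen O2, which is bonded to the ring carbon C9. On one side of C9 the ring carbon carries a methyl group; on the other side stands C5, which carries only a hydrogen. The allyl chain runs from O2 through the methylene C6 and the middle carbon C3 to the terminal methylene C10. With labels the whole step is `Cc1c[cH:1][cH:7][cH:5][c:9]1[O:2][CH2:6][CH:3]=[CH2:10]>>CC1=C[CH:1]=[CH:7][C@H:5]([CH2:10][CH:3]=[CH2:6])[C:9]1=[O:2]`.

Which bonds must change? C5-C10 forms and O2-C6 breaks. C9-O2 rises to a double bond and C6-C3 rises to a double bond, while C3-C10 drops to a single bond. Count the reacting atoms O2, C6, C3, C10, C5 and C9: they make a ring of six atoms at the transition state, and on the path treated here that ring is a boat. The product `[CH2:6]=[CH:3][CH2:10][C@H:5]1[CH:7]=[CH:1]C=C(C)[C:9]1=[O:2]` is a ring dienone with the allyl group on C5.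

What would you expect with nothing but these drawings? The forecaster reasoned that six electrons move around one cyclic array with no intermediate, so the path should run through a single transition state. The forecaster argued that the ring gives up its aromatic sextet, which should push the transition state past the midpoint, but that the new carbonyl and the conjugated diene should give something back. The forecaster expected the boat to cost extra over a chair through eclipsing between the allyl fragment and the ring edge. The forecaster thought the methyl group would matter next to nothing for the barrier. On the two sigma bonds, the forecaster held that the ether bond is weak and that the oxygen would be helped by growing carbonyl character as it lets go. Making the new carbon-carbon bond was expected to be the costly part.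

Now walk the path. Two conventions, once: bond orders are Wiberg bond orders in the IAO basis and charges are IAO charges, and barriers are counted from the minimum at the reactant end of the path; unless something else is named they are given in electronic energy, in the gas phase, at B3LYP-D3(BJ)/def2-SVP. Where do the allyl ends stand on the way up? The calculation gives the following: 26% into the stretch of the path in which the bonds change, the electronic energy at B3LYP-D3(BJ)/def2-SVP in the gas phase stands at 29.9 kcal/mol above the minimum at the reactant end of the path; C5-C10 is 2.56 Å long (bond order 0.10), O2-C6 is 1.87 Å long (0.59). Keep your eye on the same two distances on the other side of the top. There, 74% into that stretch the energy stands at 32.9 kcal/mol; C5-C10 is 2.03 Å long (bond order 0.59), O2-C6 is 2.41 Å long (0.09).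

How high is the top between them? The calculation gives a 36.3 kcal/mol barrier in electronic energy above the minimum at the reactant end of the path at B3LYP-D3(BJ)/def2-SVP in the gas phase, and beside it a 43.6 kcal/mol barrier in electronic energy above the minimum at the reactant end of the path at ωB97M-V/def2-TZVP//B3LYP-D3(BJ)/def2-SVP in the gas phase. On the height: the blind forecast of 36.0 kcal/mol for the barrier in electronic energy above the minimum at the reactant end of the path at B3LYP-D3(BJ)/def2-SVP in the gas phase came out 0.3 kcal/mol too low, which counts as a hit.

Where along the way does that top lie? By the calculation, the transition state lies at 54% of the stretch of the path in which the bonds change. On its position: the blind forecast that the transition state would be central holds: judged by how far the bond changes have come, the transition state is central.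

Do the two bonds change together or one after the other? On the sequence: the forecast that O2-C6 would change before C5-C10 along the path holds: along the path C5-C10 lags behind O2-C6. And on the shape of the path as a whole: the forecast that the path would run in one stage holds: the path runs in one stage.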